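A: Start with the drawing. `CO[C:2]1=[C:3](O[Si](C)(C)C)[CH2:4][C:1](=O)[O:8][CH2:5]1` is a six-membered lactone ring in which C2 and C3 share the ring double bond. C2 carries a methoxy group, and C3 carries the trimethylsiloxy group.

B: And the other molecule?

A: `CO[C:2]1=[C:3](C2CCC2)[CH2:4][C:1](=O)[O:8][CH2:5]1` has the same ring with a cyclobutyl group on C3. That is the one change.

B: What happens to the ring?

A: It loses carbon dioxide. C4-C1 and C5-O8 break, C4-C3 rises to a double bond, C2-C5 rises to a double bond, C1-O8 rises to a double bond, and C3-C2 drops to a single bond. The varied group therefore sits directly on a reacting atom.

B: What would one expect from the structures alone?

A: The forecaster pictured positive charge on C5 spreading across the allyl carbons to C3. It reasoned that the oxygen on C3 would feed lone-pair charge into that system. It expected the cyclobutyl group to stay close to a spectator. The forecaster also reasoned that the methoxy and siloxy groups would compete for one double bond in the reactant, and that each would have its own double bond in the transition state. It expected the trimethylsiloxy member to have the lower barrier, and it guessed a size for the gap.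

B: And the two barriers?

A: What follows is electronic energy at ωB97M-V/def2-TZVP on geometries from B3LYP-D3(BJ)/def2-SVP in the gas phase wherever nothing else is named, with each barrier counted from the reactant at its lowest located minimum. The blind forecast that the trimethylsiloxy member would have the lower barrier holds: the barrier in electronic energy above the reactant at its lowest located minimum at ωB97M-V/def2-TZVP//B3LYP-D3(BJ)/def2-SVP in the gas phase for the cyclobutyl member, 43.3 kcal/mol, is higher than that for the trimethylsiloxy member, 36.6 kcal/mol.

B: The size of the gap?

A: The blind forecast of 3.0 kcal/mol for the gap by which the trimethylsiloxy member would lie below the other, both barriers taken in electronic energy above the reactant at its lowest located minimum at ωB97M-V/def2-TZVP//B3LYP-D3(BJ)/def2-SVP in the gas phase, came out 3.7 kcal/mol too small. Going from one member to the other, the barrier in electronic energy above the reactant at its lowest located minimum at ωB97M-V/def2-TZVP//B3LYP-D3(BJ)/def2-SVP in the gas phase of the cyclobutyl member lies 6.7 kcal/mol above that of the trimethylsiloxy member.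

B: Now the saddle points. Which breaking bond stands next to the varied group?

A: C4-C1, with C4 joined to C3. The optimised structures have C4-C1 measuring 1.66 Å at the transition state of the trimethylsiloxy member, beside C4-C1 measuring 1.69 Å at the transition state of the cyclobutyl member.

B: And the carbon-oxygen bond across the ring?

A: C5-O8 at the transition state of the cyclobutyl member, 2.20 Å, is longer than that bond at the transition state of the trimethylsiloxy member, 2.15 Å.

B: How far have the two breaking bonds come?

A: The bond orders are of Wiberg's kind, in the IAO basis, at B3LYP-D3(BJ)/def2-SVP. The mean share of their change in bond order that the two breaking bonds have made at the transition state of the trimethylsiloxy member, 45%, and that at the transition state of the cyclobutyl member, 48%, are about the same.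

B: Bond by bond?

A: At the transition state of the trimethylsiloxy member, C4-C1 is less advanced than C5-O8, and at the transition state of the cyclobutyl member, C5-O8 is further along than C4-C1.

B: How evenly do they change?

A: The synchronicity at the transition state of the trimethylsiloxy member, 0.48, is smaller than that at the transition state of the cyclobutyl member, 0.56, and the transition state is central in both members.

B: Where does the step end?

A: The reaction energy in electronic energy between the separate, relaxed molecules of the two sides at ωB97M-V/def2-TZVP//B3LYP-D3(BJ)/def2-SVP in the gas phase for the cyclobutyl member, -2.2 kcal/mol, is higher than that for the trimethylsiloxy member, -3.7 kcal/mol.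

B: And the barriers on the level used for the geometries?

A: The barrier in electronic energy above the reactant at its lowest located minimum at B3LYP-D3(BJ)/def2-SVP in the gas phase for the cyclobutyl member, 36.7 kcal/mol, is higher than that for the trimethylsiloxy member, 30.8 kcal/mol.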